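Let us read the board from left to right: `CS(=O)(=O)[N:2]=[N+:5]=[N-:9].CC(=O)N[C:1](C)=[CH2:7]>>CC(=O)N[C@:1]1(C)[N:9]=[N:5][N:2](S(C)(=O)=O)[CH2:7]1`. N2, the azide nitrogen at one end of the chain, carries a methanesulfonyl group; N5 stands in the middle, and N9 is the terminal nitrogen. On the alkene, C1 carries a methyl group and the nitrogen of an acetamide group, while C7 is a methylene end. The step drawn here, read from left to right, is a 1,3-dipolar cycloaddition of an azide to an alkene. Between the two molecules N2-C7 forms and N9-C1 forms. C7-C1 drops to a single bond, and N2-N5 drops to a single bond.

The saddle point and the minima on both sides were optimised at B3LYP-D3(BJ)/def2-SVP in the gas phase, and each other level we write up is a single point on those geometries. What do we want to know? How high is the barrier at the level of the geometry, and how far does the number differ when we change the level? How far does the reaction energy differ? What follows is electronic energy at B3LYP-D3(BJ)/def2-SVP in the gas phase, with each barrier counted from the complex of the two partners, wherever nothing else is named.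

We take the shifts first, starting with the dispersion term in the level of the geometry: at B3LYP-D3(BJ)/def2-SVP, in electronic energy, the D3(BJ) dispersion term lowers the barrier, counted from the complex of the two partners, by 3.3 kcal/mol. For the saddle point of these two molecules, from B3LYP-D3(BJ)/def2-SVP to PBE0-D3(BJ)/def2-SVP//B3LYP-D3(BJ)/def2-SVP the barrier, counted from the complex of the two partners, moves by 0.4 kcal/mol: the two values count as about the same; both barriers are in electronic energy in the gas phase. Keeping to the same basis set, from B3LYP-D3(BJ)/def2-SVP to ωB97X-D/def2-SVP//B3LYP-D3(BJ)/def2-SVP the barrier, counted from the complex of the two partners, rises by 3.4 kcal/mol; both barriers are in electronic energy in the gas phase. With that name kept and the basis set changed, from B3LYP-D3(BJ)/def2-SVP to ωB97X-D/6-311+G(d,p)//B3LYP-D3(BJ)/def2-SVP the barrier, counted from the complex of the two partners, rises by 2.3 kcal/mol; both barriers are in electronic energy in the gas phase. Last comes a different name with a different basis set: from B3LYP-D3(BJ)/def2-SVP to M06-2X/def2-TZVP//B3LYP-D3(BJ)/def2-SVP the barrier, counted from the complex of the two partners, rises by 6.3 kcal/mol; both barriers are in electronic energy in the gas phase.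

Now the barriers themselves. The saddle point, where the reacting atoms form a ring of five atoms, has a barrier that comes to 23.7 kcal/mol in electronic energy above the complex of the two partners at B3LYP-D3(BJ)/def2-SVP in the gas phase. Next on the board we write a barrier that comes to 27.0 kcal/mol in electronic energy above the complex of the two partners at B3LYP/def2-SVP//B3LYP-D3(BJ)/def2-SVP in the gas phase. Beside it stands a barrier that comes to 23.3 kcal/mol in electronic energy above the complex of the two partners at PBE0-D3(BJ)/def2-SVP//B3LYP-D3(BJ)/def2-SVP in the gas phase. We add a barrier that comes to 27.1 kcal/mol in electronic energy above the complex of the two partners at ωB97X-D/def2-SVP//B3LYP-D3(BJ)/def2-SVP in the gas phase. Then comes a barrier that comes to 26.0 kcal/mol in electronic energy above the complex of the two partners at ωB97X-D/6-311+G(d,p)//B3LYP-D3(BJ)/def2-SVP in the gas phase. The last entry for this saddle point is a barrier that comes to 30.0 kcal/mol in electronic energy above the complex of the two partners at M06-2X/def2-TZVP//B3LYP-D3(BJ)/def2-SVP in the gas phase.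

Finally we turn to the product, `CC(=O)N[C@@]1(C)CN(S(C)(=O)=O)N=N1`, and to the reaction energies, in the same order of levels. For the step as a whole we start from a reaction energy of -18.0 kcal/mol in electronic energy between the minima at the two ends of the path at B3LYP-D3(BJ)/def2-SVP in the gas phase. Next stands a reaction energy of -14.7 kcal/mol in electronic energy between the minima at the two ends of the path at B3LYP/def2-SVP//B3LYP-D3(BJ)/def2-SVP in the gas phase. Then comes a reaction energy of -26.2 kcal/mol in electronic energy between the minima at the two ends of the path at PBE0-D3(BJ)/def2-SVP//B3LYP-D3(BJ)/def2-SVP in the gas phase. Beside it we write a reaction energy of -26.5 kcal/mol in electronic energy between the minima at the two ends of the path at ωB97X-D/def2-SVP//B3LYP-D3(BJ)/def2-SVP in the gas phase. We continue with a reaction energy of -25.4 kcal/mol in electronic energy between the minima at the two ends of the path at ωB97X-D/6-311+G(d,p)//B3LYP-D3(BJ)/def2-SVP in the gas phase. The row closes on a reaction energy of -21.3 kcal/mol in electronic energy between the minima at the two ends of the path at M06-2X/def2-TZVP//B3LYP-D3(BJ)/def2-SVP in the gas phase.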